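`C=C1[C@@H]2CC[C@@H]3[C@](C1=O)([C@@H]2OC(=O)/[CH:2]=[CH:3]/c1occc1)C(OC[C@]31C=CCC(C)([C@H]1C=O)C)=O.[cH:7]1[cH:1][cH:8][cH:5]o1`

C3-C7 and C2-C5 are the two bonds we have to make, and we read them off this drawing: `C=C1[C@@H]2CC[C@@H]3[C@](C1=O)([C@@H]2OC(=O)/[CH:2]=[CH:3]/c1occc1)C(OC[C@]31C=CCC(C)([C@H]1C=O)C)=O.[cH:7]1[cH:1][cH:8][cH:5]o1>>O=C(O[C@H]1[C@]23C(OC[C@@]4([C@H](C=O)C(CC=C4)(C)C)[C@@H]2CC[C@H]1C(C3=O)=C)=O)[C@H:2]1[C@H:5]2O[C@H:7]([CH:1]=[CH:8]2)[C@@H:3]1c1occc1`. No pair of bonded atoms has to come apart: C2-C3 becomes a single bond, C7-C1 and C8-C5 drop to single bonds, and C1-C8 becomes a double bond. In the product the furan oxygen bridges C7 and C5. This is a Diels-Alder reaction.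

Now we look at the neighbours of the reacting atoms. C2 carries the ester carbonyl, whose other oxygen joins it to the polycyclic frame, and C3 carries a second furan ring. The substrate also holds a ketone with a methylene group beside it, an aldehyde and a ring alkene, all of them away from C2 and C3. The furan partner has a hydrogen on each of C7, C1, C8 and C5, and C7 and C5 are the two carbons next to its oxygen. The pairing on the board is C3 with C7 and C2 with C5.

We have some questions to put. How long are the forming bonds at the transition state? Which partner gives electrons? How large is the barrier, and where does the step come out? Geometries and energies were computed with OrbMol v2, a neural network potential. The potential imitates ωB97M-V with def2-TZVPD. A small network taught on similar steps at the potential's target DFT level corrected geometries and energies alike.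

We begin with the geometry. Which of the new bonds is the tighter one at the transition state? C3-C7 at the saddle, 2.03 Å, is shorter than C2-C5, 2.16 Å. For comparison, the product has C3-C7 of length 1.57 Å at the product end of the path and a C2-C5 distance of 1.58 Å at the product end.

How much bonding do those distances carry? To put a number on that, GFN2-xTB gave charges and Wiberg bond orders. The saddle point has a C3-C7 bond order of 0.41 at the transition state and a C2-C5 bond order of 0.33. On the alkene side of the substrate, the same structure has a C2-C3 bond order of 1.36. Inside the furan ring we find a C7-C1 bond order of 1.26, a C1-C8 bond order of 1.58 and a C8-C5 bond order of 1.29.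

And the electrons, which way do they go between the two partners? The furan has given up electron density at the saddle point, and the substrate has taken up electron density at the transition state.

That leaves the energy. For what comes next, gas-phase electronic energy is meant, counted from the two partners' complex. How high is the climb? The calculation finds a barrier of 24.1 kcal/mol. And where does the step come out? We write up a -3.6 kcal/mol reaction energy from start to end of the path. Just one starting arrangement and conformer of the partners was followed.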